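The bromo member: `Fc1ccc([C:8]#[N+:9][O-:3])cc1.Br[C:6]#[CH:7]>>Fc1ccc(-[c:8]2[n:9][o:3][cH:7][c:6]2Br)cc1`. The trifluoromethyl member: `Fc1ccc([C:8]#[N+:9][O-:3])cc1.FC(F)(F)[C:6]#[CH:7]>>Fc1ccc(-[c:8]2[n:9][o:3][cH:7][c:6]2C(F)(F)F)cc1`. The two reactions shown share their class: either one, taken from left to right as drawn, is a 1,3-dipolar cycloaddition of a nitrile oxide to an alkyne.

Same in both: the left-hand side holds the nitrile oxide `[O-:3][N+:9]#[C:8]c1ccc(F)cc1`, with the chain C8, N9, O3 on a para-fluorophenyl ring, a triple bond between C8 and N9, a positive charge on N9 and a negative charge on O3. Beside it stands a terminal alkyne with the triple bond C6-C7, hydrogen on C7 and the varied group on C6: `[CH:7]#[C:6]Br` in the bromo member, `[CH:7]#[C:6]C(F)(F)F` in the trifluoromethyl member. The right-hand side is one molecule in each case, `Fc1ccc(-[c:8]2[n:9][o:3][cH:7][c:6]2Br)cc1` for the bromo member and `Fc1ccc(-[c:8]2[n:9][o:3][cH:7][c:6]2C(F)(F)F)cc1` for the trifluoromethyl member, built on a five-membered ring that runs C8, N9, O3, C7, C6 and closes back to C8. New on the right-hand side, for both members: the C8-C6 bond and the O3-C7 bond. As drawn, no pair of bonded atoms comes apart. What is gone is the two triple bonds: C8-N9 and C6-C7 stand as ring bonds on the right-hand side, and the charges on N9 and O3 have disappeared. The one change between the members is the group on C6: a bromine atom in the bromo member, a trifluoromethyl group attached through its carbon in the trifluoromethyl member. On both sides of each reaction that group sits directly on C6, one of the two atoms of the new C8-C6 bond.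

The four reaction energies are computed at B3LYP-D3(BJ)/def2-SVP for the gas phase; neither kind of energy has structures of its own: structures and harmonic frequencies are those of B3LYP-D3(BJ)/def2-SVP; a difference of 1.0 kcal/mol or less is too close to call; above that, the lower reaction energy is the more negative or less positive one; for both members the reaction energy is taken between the separate, relaxed molecules of the two sides, right-hand side less left-hand side; zero-point correction means adding, for each molecule, the energy that its harmonic vibrations keep at absolute zero. Taken in electronic energy, the reaction energy is -82.7 kcal/mol in the bromo member's case and -86.0 kcal/mol in the trifluoromethyl member's; the trifluoromethyl member's reaction energy is the lower of the two, by 3.3 kcal/mol. The bromo member's reaction energy in the zero-point-corrected energy amounts to -78.3 kcal/mol, the trifluoromethyl member's to -81.3 kcal/mol: the trifluoromethyl member is lower in reaction energy by 3.0 kcal/mol. The difference, the trifluoromethyl member's reaction energy less the bromo member's, is itself a reaction energy: that of a formal exchange, the trifluoromethyl member's reaction run forwards and the bromo member's run backwards. From electronic energy to the zero-point-corrected energy, +4.4 kcal/mol is the shift of the bromo member's reaction energy and +4.7 kcal/mol that of the trifluoromethyl member's; the difference reads -3.3 kcal/mol in electronic energy and -3.0 kcal/mol in the zero-point-corrected energy and so changes by 0.3 kcal/mol. Within the class (245 counted pairs from 172 reactions), by size, reaction energies shift by 4.8 kcal/mol in the median and differences change by 0.2 kcal/mol; eight in ten differences change by no more than 0.4 kcal/mol; a lower member can be named in electronic energy in 156 pairs: in the zero-point-corrected energy the same member is lower in 152, the other in none, and the call is too close in 4; this pair is one of the pairs counted for the class. Given a further pair from this class, the difference in electronic energy is kept as the estimate in the zero-point-corrected energy, with 0.4 kcal/mol either way covering eight cases out of ten; of the 156 ranked pairs the ranking survives in 152; a difference changes by 0.2 kcal/mol in the median, a reaction energy on its own shifts by 4.8 kcal/mol: at least twice as much; whether the harmonic treatment is right in itself, these counts do not say. This pair's own difference changes by 0.3 kcal/mol between the two settings, within the rule's 0.4 kcal/mol; and the trifluoromethyl member keeps the lower reaction energy from electronic energy to the zero-point-corrected energy.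

How often such an estimate holds was counted on some computed cases of the class; for further cases it may hold less often.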